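Exam question: follow the step `FC(F)(F)c1cccc([CH2:3][C:4]Cl)c1>>FC(F)(F)c1cccc(/[CH:3]=[CH:4]/Cl)c1` along its path from the reactant end to the product end, and state where the transition state lies and how high the barrier stands.

Answer: H3-C4 forms and H3-C3 breaks. C3-C4 rises to a double bond in the same step. In the reactant `FC(F)(F)c1cccc([CH2:3][C:4]Cl)c1`, C4 is the carbene carbon: it carries the chlorine atom and no hydrogen, and its other bond goes to C3. C3 is a methylene carbon with two hydrogens, H3 among them, and it is joined to a benzene ring. That ring bears the trifluoromethyl group in the meta position to the side chain. In the product `FC(F)(F)c1cccc(/[CH:3]=[CH:4]/Cl)c1`, C3 and C4 each carry one hydrogen, C4 keeps the chlorine atom and C3 keeps the ring. C4 has two neighbours in the reactant and three in the product, and C3 has four neighbours in the reactant and three in the product. The hydrogen H3 thus moves from C3 to its neighbour C4, and no bond of the ring or of the trifluoromethyl group changes as drawn.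

As drawn, from left to right, this step is a 1,2-shift of hydrogen in a singlet carbene.

The path now has to be followed in numbers. For its energies, barriers are counted from the minimum at the reactant end of the path; unless something else is named they are given in electronic energy, in the gas phase, at B3LYP-D3(BJ)/def2-SVP. For its bonds, charges are IAO charges and bond orders are Wiberg bond orders in the IAO basis. Along the path the bonds change in one stage.

The atoms to watch are H3, C3 and C4, with the two distances from the former H3 as the measure. 6% into the stretch of the path in which the bonds change, the electronic energy at B3LYP-D3(BJ)/def2-SVP in the gas phase stands at 2.4 kcal/mol above the minimum at the reactant end of the path; H3-C4 is 1.79 Å long (bond order 0.11), H3-C3 is 1.14 Å long (0.79).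

Where does the transition state lie? The transition state lies at 50% of the stretch of the path in which the bonds change. How high is the barrier there? The calculation gives a barrier in electronic energy above the minimum at the reactant end of the path at B3LYP-D3(BJ)/def2-SVP in the gas phase that comes to 8.4 kcal/mol. Beside it stands a barrier in electronic energy above the minimum at the reactant end of the path at ωB97M-V/def2-TZVP//B3LYP-D3(BJ)/def2-SVP in the gas phase that comes to 8.8 kcal/mol. How far have the two bonds at H3 changed at that saddle point? The two forming and breaking bonds have made 43% of their change in bond order at the transition state, on average: by that measure (under 40% early, over 60% late) it is central; where it lies on the way, in per cent of the stretch, is another measure.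

The next look goes to the same two bonds, H3-C4 and H3-C3. 77% into the stretch of the path in which the bonds change, the electronic energy at B3LYP-D3(BJ)/def2-SVP in the gas phase stands at 1.9 kcal/mol below the minimum at the reactant end of the path; H3-C4 is 1.19 Å long (bond order 0.76), H3-C3 is 1.54 Å long (0.17).

At 77% of that stretch the path is not yet at its end: the energy there lies 62.7 kcal/mol above the minimum at the product end of the path. The computed step has a reaction energy in electronic energy between the minima at the two ends of the path at B3LYP-D3(BJ)/def2-SVP in the gas phase that comes to -64.6 kcal/mol.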